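How much of its one new bond does this open chain have in place at the top of its barrier?

The step is `CC(C)/[N:6]=[C:2](\C)[N-:4][N+:5]#[C:1]C(C)C>>CC(C)[n:6]1[c:2](C)[n:4][n:5][c:1]1C(C)C`. The step drawn here, read from left to right, is a ring closure of an N-imidoyl nitrile imine to a 4H-1,2,4-triazole.

Read along the reactant, the chain runs N6, C2, N4, N5, C1. N6 carries an isopropyl group and is joined by a double bond to C2, which carries a methyl group. N4 bears the formal negative charge and N5 the formal positive charge. N5 is joined by a triple bond to C1, the carbon with the second isopropyl group. The product is a ring of five atoms, with the two isopropyl groups on neighbouring ring atoms.

Which bonds have to change? The two ends of the chain meet, so C1-N6 forms, and that is the one new bond. No bond in the drawing breaks. An isopropyl group sits on each of the two atoms that meet.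

How close have the two ends come at the saddle point, a structure with a single imaginary frequency of 187i cm-1? The optimised structure has C1-N6 at 2.52 Å at the transition state. The finished ring has C1-N6 at 1.39 Å at the product end of the path.

How much of the new bond exists at that distance? Here, by bond order is meant the Wiberg bond order in the IAO basis, by charge the IAO charge. C1-N6 stands at 9% of its change in bond order at the transition state, with C1-N6 with a bond order of 0.17.

And what of the bonds between the two ends? The same structure has N4-C2 with a bond order of 1.16, C1-N5 with a bond order of 2.27 and C2-N6 with a bond order of 1.71.

Does charge shift at the two atoms that meet? At the carbon end the calculation has 0.05 e on C1 at the reactant end of the path and 0.12 e on C1 at the transition state. The nitrogen end has -0.39 e on N6 at the reactant end of the path and -0.38 e on N6 at the transition state.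

Where on the path does this leave the saddle point? The transition state is early, and the path runs in one stage.

How high is it? The level is B3LYP-D3(BJ)/def2-SVP in the gas phase, the energies are given in electronic energy and a barrier is counted from the minimum at the reactant end of the path, unless something else is named. Reaching the saddle point takes a 3.6 kcal/mol barrier at B3LYP-D3(BJ)/def2-SVP in the gas phase, in electronic energy, above the minimum at the reactant end of the path.

And where does the step end, once the ring stands? The ring comes with a reaction energy of -50.9 kcal/mol at B3LYP-D3(BJ)/def2-SVP in the gas phase, in electronic energy, between the minima at the two ends of the path.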